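Notes to self, starting from the drawing: `[H]/N=[C:4](/C)[NH2:1].C=[N:9][N:2](C)C>>[H]/N=[C:4](/C)[N:2](C)C.C=[N:9][NH2:1]`. Partner A is `[H]/N=[C:4](/C)[NH2:1]`, which bears N1 and C4, and partner B is `C=[N:9][N:2](C)C`, which bears N2 and N9. C4 carries a methyl group and the amino nitrogen N1, and it is double-bonded to a nitrogen bearing one hydrogen. N2 carries two methyl groups and is bonded to N9, and N9 is double-bonded to a methylene carbon. Two bonds form, N2-C4 and N9-N1, and two break, C4-N1 and N2-N9. No hydrogen moves. The transition state has the reacting atoms in a ring of four atoms.

The forecaster reasoned that trading two single bonds at once between closed-shell partners would be orbitally awkward. The forecaster expected a barrier above the range of ordinary polar steps, since no metal or proton would be there to relay the electrons. The forecaster reasoned that C4-N1 would resist stretching, since the N1 lone pair should delocalise into the carbon-nitrogen double bond and give C4-N1 partial double-bond character. N2-N9, weakened by lone-pair repulsion, should give way more readily and be further along at the transition state. The forecaster pictured both breaking bonds stretched to a similar distance there.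

On to the saddle point. How long are the four bonds? The optimised structure has 2.27 Å for N2-C4 and 1.67 Å for N9-N1 and 1.48 Å for C4-N1 and 2.00 Å for N2-N9 at the transition state. For comparison, the two breaking bonds stand at C4-N1 at 1.39 Å at the reactant end of the path and N2-N9 at 1.33 Å. The blind forecast of 1.98 Å for C4-N1 at the transition state is 0.50 Å longer than the calculated value. On the nitrogen-nitrogen bond, the forecast of 1.93 Å for N2-N9 is 0.07 Å shorter than the calculated value and counts as a hit.

How far has each bond come? By bond order is meant the Wiberg bond order in the IAO basis, by charge the IAO charge, at B3LYP-D3(BJ)/def2-SVP. C4-N1 has covered 21% of the way to its product bond order at the transition state, and N2-N9 has covered 62% of the way to its product bond order. The blind forecast that N2-N9 would be further along than C4-N1 at the transition state holds: at the transition state, N2-N9 is further along than C4-N1. On the forming side, N2-C4 has covered 14% of the way to its product bond order at the transition state, while N9-N1 has covered 60% of the way to its product bond order. Along the path N9-N1 changes before N2-C4. The four forming and breaking bonds have made 39% of their change in bond order on average at the transition state; this is an early transition state.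

Now the energy question. The level is ωB97M-V/def2-TZVP//B3LYP-D3(BJ)/def2-SVP in the gas phase and the energies are given in electronic energy, unless something else is named; a barrier is counted from the separated molecules. How high is the climb? The calculation gives a barrier in electronic energy above the separated molecules at ωB97M-V/def2-TZVP//B3LYP-D3(BJ)/def2-SVP in the gas phase that comes to 99.4 kcal/mol. The blind forecast of 46.0 kcal/mol for the barrier in electronic energy above the separated molecules at ωB97M-V/def2-TZVP//B3LYP-D3(BJ)/def2-SVP in the gas phase lies 53.4 kcal/mol under the calculated value. What does it cost to bend each partner into shape? Here the electronic distortion energy of partner B at B3LYP-D3(BJ)/def2-SVP in the gas phase, 76.7 kcal/mol, is larger than that of partner A, 7.9 kcal/mol. The step ends with a reaction energy in electronic energy between the separate, relaxed molecules of the two sides at ωB97M-V/def2-TZVP//B3LYP-D3(BJ)/def2-SVP in the gas phase that comes to 4.4 kcal/mol.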